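`CC[C-:2]([N+:10](C)=[CH2:4])[CH:9]=[C:3](C)[CH3:7]>>CC/[C:2]([N:10](C)[CH3:4])=[CH:9]/[C:3](C)=[CH2:7]`

`C[N+:10](=[CH2:4])[C-:2](C#N)[CH:9]=[C:3](C)[CH3:7]>>C[N:10]([CH3:4])/[C:2](C#N)=[CH:9]\[C:3](C)=[CH2:7]`

The two reactions drawn here belong to one class: read from left to right, each is a [1,6] shift of hydrogen from a methyl group, cis to the dipole on the far carbon of the vinyl group, to the methylene end of a vinyl azomethine ylide, giving an N-methyl-1-aminodiene.

The ethyl member and the cyano member share one reacting chain: the methylene carbon C4 on the positively charged nitrogen N10, then C2 with its formal negative charge, then the vinyl carbons C9 and C3, and on C3 the methyl carbon C7, which holds the hydrogen H7. C3 carries a second methyl group that takes no part, and N10 has a methyl group of its own. In both members H7-C7 breaks and H7-C4 forms, so the hydrogen crosses from one end of the chain to the other. Along the chain, C7-C3 rises to a double bond, C3-C9 drops to a single bond, C9-C2 rises to a double bond, and N10-C4 drops to a single bond. The one thing changed is the group on C2: an ethyl group in the ethyl member, a cyano group in the cyano member. C2 neither gives up H7 nor takes it; it stands next to N10, and N10 stands next to C4. The products, `[CH2:7]=[C:3](C)/[CH:9]=[C:2](/CC)[N:10](C)[CH3:4]` from the ethyl member and `[CH2:7]=[C:3](C)/[CH:9]=[C:2](/C#N)[N:10](C)[CH3:4]` from the cyano member, are neutral dienes in which C4 has become a methyl group, so N10 carries two methyl groups, and C2 keeps its ethyl or cyano group.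

A barrier means, for both members, the height above the reactant at its lowest located minimum; electronic energy and the level B3LYP-D3(BJ)/def2-SVP apply to every barrier here; one set of geometries, from the gas phase, serves both media; at 1.0 kcal/mol or less a gap counts as too close to call.

In the gas phase one finds a barrier of 5.7 kcal/mol for the ethyl member and of 11.0 kcal/mol for the cyano member; the ethyl member's is the lower by 5.3 kcal/mol.

For the ethyl member the barrier in a conductor-like polarizable continuum model of acetonitrile is 5.2 kcal/mol, for the cyano member it is 12.6 kcal/mol: the ethyl member has the lower barrier, by 7.4 kcal/mol.

Set against the gas phase, the conductor-like model of acetonitrile moves the ethyl member's barrier by -0.5 kcal/mol and the cyano member's by +1.6 kcal/mol; the gap, the cyano member's barrier less the ethyl member's, goes from +5.3 kcal/mol to +7.4 kcal/mol: a move of 2.1 kcal/mol.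

For the 58 pairs counted in this class, which 63 reactions make up, a single barrier moves by a median of 0.4 kcal/mol, the gap of a pair by a median of 0.3 kcal/mol, signs left aside; eight of ten gaps stay within 0.5 kcal/mol; the order that is called in the gas phase, in 32 pairs, stands in the conductor-like model of acetonitrile in 31, is turned round in none and is too close to call in 1; this pair is one of those counted.

For a further pair of this class, take the gap in the gas phase as the estimate of the gap in the conductor-like model of acetonitrile, usually to within 0.5 kcal/mol; a barrier by itself moves by 0.4 kcal/mol in the median, more than a gap (0.3 kcal/mol) but less than twice as far; none of these numbers says how accurate the continuum model is.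

For this pair the gap's move is 2.1 kcal/mol: beyond the 0.5 kcal/mol that covers eight cases of ten; the order of the two holds, with the ethyl member the lower in the gas phase as in the conductor-like model of acetonitrile.

How often such an estimate holds was counted on some computed cases of the class; for further cases it may hold less often.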